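Start with the ring of atoms in which the bonds change, and read it off the step itself: `COC(=O)C[N+:6](=[CH2:3])[O-:7].CN(C)[CH:8]=[CH2:4]>>COC(=O)C[N:6]1[CH2:3][C@H:8](N(C)C)[CH2:4][O:7]1`. At the saddle point the reacting atoms form a ring of five atoms. C3, N6 and O7 belong to `C=[N+]([O-])CC(=O)OC`, while C8 and C4 belong to `C=CN(C)C`. As drawn, from left to right, this step is a 1,3-dipolar cycloaddition of a nitrone to an alkene. The saddle point is exo, with the dimethylamino group as the reference group.

What can you read off the drawing? N6 carries a formal positive charge and O7 a formal negative one, and a chain ending in the ester group hangs on N6. C3 is a methylene end, C4 is another, and C8 bears the dimethylamino group. Which bonds must form? Two of them: C3-C8 forms and O7-C4 forms. Meanwhile C3-N6 drops to a single bond, and C8-C4 drops to a single bond too. In the drawn product, N6 and O7 have lost their formal charges.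

What stays fixed in today's comparison? The structures do. The saddle point and the minima on both sides were optimised at B3LYP-D3(BJ)/def2-SVP, and each other level you meet here is a single point on those structures. So ask three questions. How high is the barrier to this ring? What reaction energy belongs to the step? And how far do those two numbers differ from level to level?

Begin at home: unless something else is named, barriers are counted from the separated molecules and given in electronic energy, in the gas phase, at B3LYP-D3(BJ)/def2-SVP. For this step, the calculation gives a 14.9 kcal/mol barrier at B3LYP-D3(BJ)/def2-SVP in the gas phase, in electronic energy, above the separated molecules. Beside that barrier, you write down a reaction energy of -26.6 kcal/mol at B3LYP-D3(BJ)/def2-SVP in the gas phase, in electronic energy, between the separate, relaxed molecules of the two sides.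

Now take a second functional on the same basis set. Here you find a 13.8 kcal/mol barrier at PBE0-D3(BJ)/def2-SVP//B3LYP-D3(BJ)/def2-SVP in the gas phase, in electronic energy, above the separated molecules. The step's energy balance comes out as a reaction energy of -33.7 kcal/mol at PBE0-D3(BJ)/def2-SVP//B3LYP-D3(BJ)/def2-SVP in the gas phase, in electronic energy, between the separate, relaxed molecules of the two sides. What is the shift against the geometry's own level? Going from B3LYP-D3(BJ)/def2-SVP to PBE0-D3(BJ)/def2-SVP//B3LYP-D3(BJ)/def2-SVP, in electronic energy in the gas phase, lowers the barrier, counted from the separated molecules, by 1.1 kcal/mol.

Last comes a level with a different functional and a different basis set. What does it say about the same saddle point? On the same geometries, the answer is a 19.9 kcal/mol barrier at ωB97X-D/6-311+G(d,p)//B3LYP-D3(BJ)/def2-SVP in the gas phase, in electronic energy, above the separated molecules. For the two ends of the step, you get a reaction energy of -29.6 kcal/mol at ωB97X-D/6-311+G(d,p)//B3LYP-D3(BJ)/def2-SVP in the gas phase, in electronic energy, between the separate, relaxed molecules of the two sides. And the shift? Going from B3LYP-D3(BJ)/def2-SVP to ωB97X-D/6-311+G(d,p)//B3LYP-D3(BJ)/def2-SVP, in electronic energy in the gas phase, raises the barrier, counted from the separated molecules, by 5.0 kcal/mol.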